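At the reactant end of the path, before any bond has started to change, the molecule is a ketone with a boron atom on the carbon next to its carbonyl group, and the whole step is drawn as `C[B:4](C)[CH2:8][C:9](c1ccc(C#N)cc1)=[O:1]>>C[B:4](C)[O:1][C:9](c1ccc(C#N)cc1)=[CH2:8]`.

The step drawn here, read from left to right, is a 1,3-shift of boron from carbon to oxygen in an alpha-boryl ketone.

What sits on the reacting atoms at this end? In `C[B:4](C)[CH2:8][C:9](c1ccc(C#N)cc1)=[O:1]`, B4 carries three carbon substituents: two methyl groups and C8. C8 is a methylene carbon with two hydrogens, bonded to B4 on one side and to C9 on the other. C9 is the carbonyl carbon, joined to O1 by a double bond, to C8 by a single bond, and to an aryl ring. O1 is bonded to C9 alone. The reacting atoms therefore form an open chain that runs from B4 through C8 and C9 to O1, with boron at one end and oxygen at the other. B4 and O1 share no bond in this structure.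

What does the aryl ring bear? A cyano group stands on the ring at the para position, opposite the ring carbon attached to C9. The ring and its cyano group are drawn alike on both sides of the reaction, and none of their bonds is among those that change.

What stands at the product end? In `C[B:4](C)[O:1][C:9](c1ccc(C#N)cc1)=[CH2:8]`, B4 keeps its two methyl groups, and its third substituent is now O1. O1 is bonded to B4 and to C9. C9 bears O1 and the aryl ring and is joined to C8 by a double bond. C8 is now a terminal methylene group, still with its two hydrogens, and has no bond to boron. Boron has three substituents in both structures, and neither structure carries a formal charge.

Which bonds change between these two ends? B4-O1 forms. B4-C8 breaks. C8-C9 rises to a double bond. C9-O1 drops to a single bond. One bond therefore forms and one breaks, while the two bonds of the carbon-carbon-oxygen unit between them change their order. The two methyl groups on boron and the aryl ring on C9 take part in none of these changes.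

How far a bond has come means the share that it has made of its change in Wiberg bond order between the path's two ends; energies are electronic, at B3LYP-D3(BJ)/def2-SVP, in the gas phase, counted from the minimum at the reactant end of the path. The step has a barrier of 8.6 kcal/mol and a reaction energy of -19.0 kcal/mol. The saddle point in numbers: B4-O1 1.57 Å (bond order 0.71) and B4-C8 1.88 Å (bond order 0.56).

On the mean the two forming and breaking bonds have come 50% of their way at the saddle point; the 32 steps of its class computed alike show a median of 52%, eight of ten between 50% and 54%: this step lies at the lower edge of that span, within a point of its end. Of these steps the half with a reaction energy of -14.0 kcal/mol or under has its saddle points at a median of 51%, the other half at 52%: within a point of each other: in this class the two halves do not part; this step is of the more downhill half. Its class beside two others computed alike, in the order of their median reaction energies; each gives that median and the median of how far the bonds have come at the saddle points: a 1,3-dipolar cycloaddition of an azomethine imine to an alkene, 123 steps: -37.4 kcal/mol, 31%; this step's class, 32 steps: -14.0 kcal/mol, 52%; a [2+2] cycloreversion of a cyclobutanone to a ketene and an alkene, 34 steps: +22.7 kcal/mol, 52%. Within 2 points of the median of this step's class: there lie eight of ten or more of its steps, and so much a next step of the class has to allow for.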